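How far along its path does the saddle point of `C1COC([C:9]2=[CH:7][CH2:6]O[CH2:4]2)O1>>C1COC([c:9]2[cH:7][cH:6]o[cH:4]2)O1.[H][H]` lie, and does this step go with the others of its class?

Let us begin with the bonds that have to be made and broken. H4-H6 forms, while H4-C4 breaks and C6-H6 breaks, so one new bond joins two hydrogens and two bonds from carbon to hydrogen are lost. The carbon skeleton changes as well: C4-C9 rises to a double bond, C7-C6 rises to a double bond, and C9-C7 drops to a single bond.

The reactant is `C1=C(C2OCCO2)COC1`, a dihydrofuran ring that carries a dioxolane ring as its substituent. The products are `c1cc(C2OCCO2)co1`, a furan with the same substituent, and `[H][H]`, which is dihydrogen. The step drawn here, read from left to right, is a loss of dihydrogen from a five-membered ring (a 1,4-elimination across the ring).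

Now walk round the five-membered ring of the reactant. C9 and C7 are joined by the one double bond of that ring. C7 is bonded to C6, C6 to the ring oxygen, the ring oxygen to C4, and C4 back to C9. The ring oxygen has no label, and none of its bonds stands among those that change.

C4 and C6 are the two saturated ring carbons. Each carries two hydrogens as drawn, and each is bonded directly to the ring oxygen. H4 stands on C4 and H6 stands on C6; these are the two hydrogens that leave, and each of the two carbons keeps its other hydrogen.

The two ends of the ring differ in their neighbours. C4 is bonded to C9, and C9 bears the substituent, attached through the carbon that lies between the two oxygen atoms of the dioxolane ring. C6 is bonded to C7, and C7 bears one hydrogen and no other group. The substituent therefore stands on a ring carbon next to C4, and the neighbour of C6 has none.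

The dioxolane ring itself is a five-membered ring with two oxygen atoms, and it comes through unchanged, with none of its bonds among those that change. In the furan, C4 and C9 share one double bond, C7 and C6 share the other, and C9-C7 is the single bond between them.

A bond's progress is the share made of its change in Wiberg bond order from end to end of the path; the energies, electronic, in the gas phase, at B3LYP-D3(BJ)/def2-SVP, count from the minimum at the reactant end of the path. This step's barrier is 50.9 kcal/mol and its reaction energy +11.6 kcal/mol. The saddle point has H4-H6 at 1.07 Å (bond order 0.42), H4-C4 at 1.50 Å (bond order 0.47) and C6-H6 at 1.50 Å (bond order 0.47). At the saddle point the three forming and breaking bonds have come 47% of their way on the mean; its class, 128 steps computed alike, has a median of 47%, with eight of ten from 45% to 55%: this step lies inside that span. Cut in two at their median reaction energy, +10.1 kcal/mol, these steps part so: the less uphill half has its saddle points at a median of 45%, the other half at 48%: in this class the bonds have come less far at the saddle points of the less uphill steps; this step is of the more uphill half. Its class beside two others computed alike, in the order of their median reaction energies; each gives that median and the median of how far the bonds have come at the saddle points: a 1,3-dipolar cycloaddition of a nitrile sulfide to an alkyne, 205 steps: -75.4 kcal/mol, 18%; a transfer of two hydrogens from an amine borane to a carbonyl group, 97 steps: -15.3 kcal/mol, 38%; this step's class, 128 steps: +10.1 kcal/mol, 47%.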